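Let's begin at the reactant end of the path, before any bond has started to change. The step as drawn is `[CH:2]#[CH:8].FC(F)[S:5][OH:9]>>FC(F)[S@@:5]([CH:8]=[CH2:2])=[O:9]`. The step drawn here, read from left to right, is a syn addition of a sulfenic acid to an alkyne over five centres, giving the vinyl sulfoxide. Now read the left side with me. You have two molecules. In the first, C2 and C8 are joined by a triple bond, and each carbon carries one hydrogen. In the second, S5 stands in the middle: it is bonded to a carbon bearing two fluorines and to O9, and O9 carries H9.

Which bonds have to change to reach the right side? Look there and you find S5 bonded to C8, with a double bond to O9, and the former H9 bonded to C2. So C8-S5 forms, C2-H9 forms and O9-H9 breaks: two bonds form and one breaks, in the same step. C2-C8 is drawn as a triple bond on the left and as a double bond on the right. H9 is on O9 at the left and on C2 at the right, and S5 takes C8, so H9 and S5 finish on the two different carbons of the old triple bond. That is what the drawing demands; the numbers come from the calculation.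

Two conventions come in now, ahead of any number. For the energies, unless the sentence names something else, read every energy as electronic energy at B3LYP-D3(BJ)/def2-SVP in the gas phase and every barrier as measured from the complex of the two partners. For the bonds, bond orders are Wiberg bond orders in the IAO basis.

Now keep your eye on the three bonds that form or break. What are the lengths and bond orders of C2-H9, C8-S5 and O9-H9 partway up the climb? The point at 24% of the stretch of the path in which the bonds change has an electronic energy at B3LYP-D3(BJ)/def2-SVP in the gas phase of 12.5 kcal/mol above the complex of the two partners, with 1.76 Å for C2-H9 (bond order 0.12), 2.56 Å for C8-S5 (0.15), 1.01 Å for O9-H9 (0.74).

Where does the transition state lie? The transition state comes at 49% of the stretch of the path in which the bonds change. How high does the energy stand there? You get a 17.9 kcal/mol barrier above the complex of the two partners, in electronic energy at B3LYP-D3(BJ)/def2-SVP in the gas phase, with a 21.1 kcal/mol barrier above the complex of the two partners, in electronic energy at ωB97M-V/def2-TZVP//B3LYP-D3(BJ)/def2-SVP in the gas phase beside it. Would you call that saddle point early, central or late? At the transition state the three forming and breaking bonds stand, on average, at 40% of their change in bond order; under 40% counts as early and over 60% as late, so it is central; the per cent of the stretch measures something else, the place on the way. The path has a single stage.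

And what do the same three bonds look like on the other side of the saddle point, with H9 between O9 and C2? The point at 76% of the stretch of the path in which the bonds change has an electronic energy at B3LYP-D3(BJ)/def2-SVP in the gas phase of 1.5 kcal/mol above the complex of the two partners, with 1.11 Å for C2-H9 (bond order 0.83), 2.19 Å for C8-S5 (0.68), 1.74 Å for O9-H9 (0.09). The point at 76% of that stretch is not the path's end: its energy stands 18.1 kcal/mol above the minimum at the product end of the path. The calculation gives a -16.6 kcal/mol reaction energy between the minima at the two ends of the path, in electronic energy at B3LYP-D3(BJ)/def2-SVP in the gas phase.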